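The bicyclic diene `c1ccc([C:10]2=[CH:2][C@H:1]3[CH:7]=[CH:9][C@@H:11]2[CH2:8][CH2:5]3)nc1` carries a 2-pyridyl group on C10, and `c1coc([C:10]2=[CH:2][C@@H:1]3[CH:7]=[CH:9][C@H:11]2[CH2:8][CH2:5]3)c1` carries a 2-furyl group on the same atom. The rest of the frame is identical. The bridgeheads are C1 and C11, a two-carbon bridge of C5 and C8 links them, and the double bonds join C2 to C10 and C7 to C9. The step is drawn as `c1ccc([C:10]2=[CH:2][C@H:1]3[CH:7]=[CH:9][C@@H:11]2[CH2:8][CH2:5]3)nc1>>c1ccc(-[c:10]2[cH:11][cH:9][cH:7][cH:1][cH:2]2)nc1.[CH2:8]=[CH2:5]`, with the same labels in the 2-furyl member. C11-C8 and C1-C5 break, ethylene leaves from C5 and C8, and the six carbons C1, C2, C10, C11, C9 and C7 end up as a benzene ring. C10 itself loses no bond. It stands next to C11, a breaking carbon, and two bonds away from C1, the other one.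

From the structures, an aryl group on C10 would stabilise the reactant alkene and the developing benzene ring alike. These two effects should largely cancel for either group. The forecaster reasoned that a neutral retro-cycloaddition would offer no polar stabilisation to separate the two groups. The forecaster expected two barriers about equal, with the 2-pyridyl member marginally lower. It reasoned that the 2-pyridyl ring would conjugate a little less with the reactant double bond. The forecaster judged this difference too small to count as a preference.

What follows is electronic energy at ωB97M-V/def2-TZVP on geometries from B3LYP-D3(BJ)/def2-SVP in the gas phase, with each barrier counted from the reactant at its lowest located minimum, wherever nothing else is named. The blind forecast that the two barriers would come out about the same does not hold: the barrier in electronic energy above the reactant at its lowest located minimum at ωB97M-V/def2-TZVP//B3LYP-D3(BJ)/def2-SVP in the gas phase for the 2-pyridyl member, 35.0 kcal/mol, is lower than that for the 2-furyl member, 36.7 kcal/mol. On the size of the gap, the blind forecast of 0.4 kcal/mol for the gap between the two barriers in electronic energy above the reactant at its lowest located minimum at ωB97M-V/def2-TZVP//B3LYP-D3(BJ)/def2-SVP in the gas phase came out 1.3 kcal/mol too small. In the calculation, the barrier in electronic energy above the reactant at its lowest located minimum at ωB97M-V/def2-TZVP//B3LYP-D3(BJ)/def2-SVP in the gas phase of the 2-pyridyl member lies 1.7 kcal/mol below that of the 2-furyl member.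

The transition state of each member comes next. The pair of bonds to look at is C11-C8, at the carbon beside the group, and C1-C5, at the bridgehead beyond C2. Starting with the 2-pyridyl member, C1-C5 at the transition state of the 2-pyridyl member, 2.14 Å, is longer than C11-C8, 2.06 Å; turning to the 2-furyl member, C1-C5 at the transition state of the 2-furyl member, 2.13 Å, is longer than C11-C8, 2.07 Å. By bond order is meant the Wiberg bond order in the IAO basis, at B3LYP-D3(BJ)/def2-SVP. Set side by side, the two members are about the same in the C11-C8 distance, the C1-C5 distance, the mean share of their change in bond order that the two breaking bonds have made and the synchronicity, all at the transition state. At the transition state of the 2-furyl member, C1-C5 and C11-C8 are about equally far along. Placed along the path, the transition state is central in both members.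

The step ends at `c1ccc(-c2ccccn2)cc1` or, with the 2-furyl group, `c1ccc(-c2ccco2)cc1`, each beside ethylene, `C=C`. For the two sides of the step, the reaction energy in electronic energy between the separate, relaxed molecules of the two sides at ωB97M-V/def2-TZVP//B3LYP-D3(BJ)/def2-SVP in the gas phase for the 2-furyl member, 2.4 kcal/mol, and that for the 2-pyridyl member, 2.5 kcal/mol, are about the same. For a second reading of the two barriers, the barrier in electronic energy above the reactant at its lowest located minimum at B3LYP-D3(BJ)/def2-SVP in the gas phase for the 2-pyridyl member, 29.0 kcal/mol, is lower than that for the 2-furyl member, 30.3 kcal/mol.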